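`C[Si](C)(C)[N:9]=[N+:7]=[N-:6].CS[C:1]#[CH:4]>>CS[c:1]1[n:9]([Si](C)(C)C)[n:7][n:6][cH:4]1`

`C[Si](C)(C)[N:9]=[N+:7]=[N-:6].CC[C:1]#[CH:4]>>CC[c:1]1[n:9]([Si](C)(C)C)[n:7][n:6][cH:4]1`

Each of the two reactions drawn here, read from left to right, is a 1,3-dipolar cycloaddition of an azide to an alkyne.

The one thing that changes between the two drawings is the group on C1: the methylthio member has a sulfur bearing a methyl group there, and the ethyl member has an ethyl group, joined through its methylene carbon. Everything else is shared. The azide is trimethylsilyl azide in both, a chain of three nitrogens with silicon on N9, then the central N7, which carries the positive formal charge, and the terminal N6, which carries the negative one. The partner is a terminal alkyne in both: C1 carries the changed group, and C4 carries a hydrogen. Two bonds form, N9-C1 and N6-C4, so the azide chain and the alkyne close up into a ring. No bond breaks in the drawing: N9-N7, N7-N6 and C1-C4 stay on as ring bonds. The changed group stands directly on a reacting atom, C1, which gains the new bond to N9. Each product is a five-membered triazole ring of three nitrogens and two carbons. The trimethylsilyl group stays on N9, the methylthio or ethyl group stays on the neighbouring C1, and C4 keeps its hydrogen.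

At 1.0 kcal/mol or less a gap counts as too close to call; one set of geometries, from B3LYP-D3(BJ)/def2-SVP, serves both levels; every barrier below is an electronic energy in the gas phase; both members' barriers are counted from the separated molecules.

At B3LYP-D3(BJ)/def2-SVP the barrier is 14.0 kcal/mol for the methylthio member and 17.3 kcal/mol for the ethyl member; between the two lies a gap of 3.3 kcal/mol, the methylthio member being the lower.

The methylthio member comes to a barrier of 20.7 kcal/mol at ωB97M-V/def2-TZVP, the ethyl member to one of 22.8 kcal/mol: the two lie 2.1 kcal/mol apart, and the methylthio member has the lower barrier.

Going from B3LYP-D3(BJ)/def2-SVP to ωB97M-V/def2-TZVP, the barrier of the methylthio member moves by +6.7 kcal/mol, that of the ethyl member by +5.5 kcal/mol; with its sign, as the ethyl member's barrier less the methylthio member's, the gap reads +3.3 kcal/mol and then +2.1 kcal/mol: a move of 1.2 kcal/mol.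

Among 420 counted pairs that 327 reactions of the class form, a barrier's move has a median size of 6.0 kcal/mol, a gap's move one of 0.4 kcal/mol, and eight of ten gaps move by no more than 0.7 kcal/mol; the order that is called at B3LYP-D3(BJ)/def2-SVP, in 226 pairs, stands at ωB97M-V/def2-TZVP in 192, is turned round in 1 and is too close to call in 33; the count takes in this pair too.

If a further pair of this class is in question, the gap at ωB97M-V/def2-TZVP is usually found within 0.7 kcal/mol of the gap at B3LYP-D3(BJ)/def2-SVP; against a gap's 0.4 kcal/mol, a barrier's own median move is 6.0 kcal/mol: twice as much or more; what is counted is what the change of level does to a pair's gap, not the error of either level.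

Here the gap moves by 1.2 kcal/mol, which is beyond the allowance of 0.7 kcal/mol; the order of the two holds, with the methylthio member the lower at B3LYP-D3(BJ)/def2-SVP as at ωB97M-V/def2-TZVP.

How often such an estimate holds was counted on some computed cases of the class; for further cases it may hold less often.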